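Question: which bonds have to be made and broken in `COC[NH2+:9][BH3-:3].C[N:1]=[CH2:2]>>COC[NH:9][BH2:3].C[NH:1][CH3:2]`, and what sits at the reacting atoms? The step drawn here, read from left to right, is a transfer of two hydrogens from an amine borane to an imine. H9-N1 and H3-C2 form, while H9-N9 and B3-H3 break. In the amine borane `COC[NH2+:9][BH3-:3]`, N9 carries H9, another hydrogen and a methoxymethyl group, and it bears the formal positive charge; B3, bonded to N9, carries H3 and two further hydrogens and bears the formal negative charge. In the imine `C[N:1]=[CH2:2]`, N1 carries a methyl group and is double-bonded to C2, a methylene end. C2-N1 drops to a single bond. The boron product `[BH2:3][NH:9]COC` is drawn with no formal charges, with one hydrogen on N9 and two on B3. In the amine `C[NH:1][CH3:2]`, the former H9 sits on N1, and H3 makes C2 a methyl carbon. The barriers told here are electronic energies, all at B3LYP-D3(BJ)/def2-SVP; nothing was optimised in a solvent model: the gas-phase geometries are kept, and the energy in such a model is computed on them as they are; a barrier is counted from the separated molecules. In the gas phase this step's barrier is 5.4 kcal/mol; in a conductor-like polarizable continuum model of toluene it is 9.6 kcal/mol: the change of medium shifts the barrier by +4.2 kcal/mol. In the class as counted, 117 steps, eight of ten shifts lie from +3.7 kcal/mol to +6.1 kcal/mol, around a median of +5.2 kcal/mol; this step belongs to those counted and lies within that span. When a further step of the class is taken up, add 5.2 kcal/mol to the value in the gas phase, and the result estimates that step's barrier in the conductor-like model of toluene; the margin that goes with the estimate is 1.5 kcal/mol, the span's greatest distance from the median; the margin speaks of the shift alone and leaves open whether the continuum model is right. With this step's own numbers the rule reads 5.4 kcal/mol plus 5.2 kcal/mol, or 10.6 kcal/mol; computed in the conductor-like model of toluene, the barrier is 9.6 kcal/mol, a distance of 1.0 kcal/mol, inside the margin; the barrier in the gas phase, left as it is, lies 4.2 kcal/mol from the value computed in the conductor-like model of toluene. This step's gas-phase barrier is better taken from ωB97M-V/def2-TZVP, which on the same geometries gives 13.9 kcal/mol.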